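At the reactant end of the path, before any bond has started to change, both molecules are still intact, and the reaction as drawn is `[BH3-:1][NH3+:7].FC(F)[C:2](C1CCCC1)=[O:9]>>[BH2:1][NH2:7].FC(F)[C@H:2](C1CCCC1)[OH:9]`.

As drawn, from left to right, this step is a transfer of two hydrogens from an amine borane to a carbonyl group.

The amine borane on the left has a single bond between B1 and N7, with a formal negative charge on boron and a formal positive charge on nitrogen. B1 carries three hydrogens, one of them named H1. N7 also carries three hydrogens, one of them named H7. No carbon group stands on either atom.

The second molecule is a ketone. Its carbonyl carbon C2 is double-bonded to O9 and carries two carbon groups, a difluoromethyl group and a cyclopentyl group. The difluoromethyl carbon bears two fluorines and one hydrogen. The cyclopentyl group is a saturated ring of five carbons, attached through one of them. O9 has C2 as its sole neighbour.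

The two hydrogens that move start on neighbouring atoms, H1 on boron and H7 on nitrogen, and they end on neighbouring atoms, H1 on carbon and H7 on oxygen. B1-H1 breaks and H1-C2 forms. H7-N7 breaks and H7-O9 forms. Two bonds thus form and two break, all in the same step, and C2-O9 drops to a single bond.

Counted atom by atom, boron goes from four neighbours to three, nitrogen from four to three, C2 from three to four and O9 from one to two. B1 and N7 stay joined in the product on the left, each now bearing two hydrogens and neither bearing a formal charge. In the alcohol on the right, C2 bears the former H1, the hydroxyl oxygen O9 with the former H7, and the same two carbon groups, and it is drawn as a stereocentre of one configuration.

The drawn equation fixes where each hydrogen starts and ends. Where each of the four bonds stands at the saddle point between those ends is a question for the calculation.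

How far a bond has come means the share that it has made of its change in Wiberg bond order between the path's two ends; energies are electronic, at B3LYP-D3(BJ)/def2-SVP, in the gas phase, counted from the complex of the two partners. 6.5 kcal/mol is the barrier, -21.8 kcal/mol the reaction energy. The saddle point has H7-O9 at 1.42 Å (bond order 0.25), H1-C2 at 1.41 Å (bond order 0.39), H7-N7 at 1.12 Å (bond order 0.64) and B1-H1 at 1.36 Å (bond order 0.53). There the four forming and breaking bonds have come 35% of their way on the mean; in its class, 166 steps computed alike, the median is 38% and eight of ten lie between 34% and 40%: this step lies at the lower edge of that span, within a point of its end. Cut in two at their median reaction energy, -16.4 kcal/mol, these steps part so: the more downhill half has its saddle points at a median of 36%, the other half at 39%: in this class the bonds have come less far at the saddle points of the more downhill steps; this step is of the more downhill half. Beside two other classes computed alike, from the most downhill on, each with its median reaction energy and the median of how far the bonds have come at its saddle points: a 1,3-dipolar cycloaddition of a nitrile imine to an alkene, 281 steps: -56.1 kcal/mol, 23%; this step's class, 166 steps: -16.4 kcal/mol, 38%; a Diels-Alder reaction of an azine with an alkene, 221 steps: -6.9 kcal/mol, 42%. Within 4 points of the median of this step's class: there lie eight of ten or more of its steps, and so much a next step of the class has to allow for; less far the more downhill that next step is. At the more reliable ωB97M-V/def2-TZVP the median reaction energy for the Diels-Alder reaction of an azine with an alkene would be about -13 kcal/mol in place of -6.9 kcal/mol.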